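`CC(=O)c1ccc([C:6]2=[C:1](Cl)[CH2:7][O:9][C:3](=O)[CH2:5]2)cc1>>CC(=O)c1ccc([C:6]([C:1](Cl)=[CH2:7])=[CH2:5])cc1.O=[C:3]=[O:9]`

`CO[C:6]1=[C:1](Cl)[CH2:7][O:9][C:3](=O)[CH2:5]1>>CO[C:6]([C:1](Cl)=[CH2:7])=[CH2:5].O=[C:3]=[O:9]`

As drawn, from left to right, either reaction is a retro-hetero-Diels-Alder loss of carbon dioxide from a 3,6-dihydro-2-pyranone to a diene.

Both reactions share one ring skeleton and one set of bond changes. Each reactant is a six-membered ring of five carbons and one oxygen, with a carbonyl oxygen outside the ring and a chlorine substituent. Going round the ring, C6 is double-bonded to C1, which bears the chlorine; C1 is joined to the methylene carbon C7, C7 to the ring oxygen O9, O9 to the carbonyl carbon C3, and C3 to the methylene carbon C5, which closes the ring at C6. Two bonds break, C5-C3 and C7-O9, and the ring falls into two fragments. C5-C6 rises to a double bond, C1-C7 rises to a double bond, and C6-C1 drops to a single bond. O9-C3 also rises to a double bond. The fragment holding C3 and O9 is carbon dioxide. The other fragment is a diene with the chain C5, C6, C1, C7 and methylene ends at C5 and C7.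

The members differ in one group, the one on C6. In the 4-acetylphenyl member, C6 carries a benzene ring with an acetyl group at the para position. In the methoxy member, C6 carries an oxygen that bears a methyl group. C6 keeps its three neighbours throughout, and the group on it stands next to C5, an atom that loses a bond.

At 1.0 kcal/mol or less a gap counts as too close to call; a barrier means, for both members, the height above the reactant at its lowest located minimum; the kind of energy and the medium stay the same throughout: electronic energy, in the gas phase; the geometries come from B3LYP-D3(BJ)/def2-SVP for both levels. For the 4-acetylphenyl member the barrier at B3LYP-D3(BJ)/def2-SVP is 43.0 kcal/mol, for the methoxy member it is 32.5 kcal/mol; the methoxy member's is the lower by 10.5 kcal/mol. The 4-acetylphenyl member comes to a barrier of 39.7 kcal/mol at B3LYP-D3(BJ)/def2-TZVP, the methoxy member to one of 28.6 kcal/mol: the two lie 11.1 kcal/mol apart, and the methoxy member has the lower barrier. The 4-acetylphenyl member's barrier moves by -3.3 kcal/mol from B3LYP-D3(BJ)/def2-SVP to B3LYP-D3(BJ)/def2-TZVP, the methoxy member's by -3.9 kcal/mol; the gap between the two, counted as the methoxy member's barrier less the 4-acetylphenyl member's, changes from -10.5 kcal/mol to -11.1 kcal/mol, by 0.6 kcal/mol. Across 387 counted pairs of 306 reactions in this class, the median size of a barrier's move is 3.0 kcal/mol, that of a gap's move 0.4 kcal/mol; 0.8 kcal/mol or less holds for eight of ten gaps; of the 267 pairs whose gap is called at B3LYP-D3(BJ)/def2-SVP, the order is kept at B3LYP-D3(BJ)/def2-TZVP by 244, turned round by none and too close to call for 23; this pair is among those counted. As for a further pair of this class, the gap at B3LYP-D3(BJ)/def2-TZVP is estimated as the gap at B3LYP-D3(BJ)/def2-SVP, plus or minus 0.8 kcal/mol in eight cases of ten; against a gap's 0.4 kcal/mol, a barrier's own median move is 3.0 kcal/mol: twice as much or more; how true either level is lies outside these numbers. Here the gap moves by 0.6 kcal/mol and so lies within the 0.8 kcal/mol that eight of ten keep; the order of the two holds, with the methoxy member the lower at B3LYP-D3(BJ)/def2-SVP as at B3LYP-D3(BJ)/def2-TZVP.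

How often such an estimate holds was counted on some computed cases of the class; for further cases it may hold less often.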